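On seeing the structures, the forecaster thought of an amine nitrogen adding to a plain carbon-carbon double bond within one molecule. Let us put the two drawings side by side on the board. The reactant is `CC(/[C:4](C)=[CH:2]\C)[NH:6]C`, an open chain in which C4 and C2 are drawn with a double bond and N6 carries one hydrogen and one methyl group. The product is `C[C@@H]1[C-:4](C)[C@H:2](C)[N@H+:6]1C`, a ring of four atoms with a formal positive charge on N6 and a formal negative charge on C4. Between the two drawings C2-N6 forms, and C2-C4 drops to a single bond. No hydrogen changes its place.

The forecaster reasoned that nothing on the double bond would stabilise a negative charge growing on C4. It reasoned that the methyl groups would, if anything, work against that charge. The forecaster judged the amine to be only a moderate nucleophile, and it expected no help from outside. Separating charge with no surrounding medium should be very costly, and the small ring was expected to add to the cost. The forecaster concluded that the product would lie high above the reactant, so the transition state should look like the product. It expected the new bond to nitrogen to be not much longer there than a finished single bond, and it expected a barrier beyond that of ordinary ring closures.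

Now we turn to the geometry at the saddle point, where the reacting atoms form a ring of four. The calculation gives C2-N6 measuring 1.75 Å at the transition state. Before we speak of bond orders we fix our terms: the bond orders are of Wiberg's kind, in the IAO basis and the charges are IAO charges, at B3LYP-D3(BJ)/def2-SVP on the data set's geometries. For the two changing bonds we find a C2-N6 bond order of 0.66 at the transition state and a C2-C4 bond order of 1.19. On the share of the change in the new bond: C2-N6 has made 73% of its change in bond order. The charges on the two joining atoms come out as C2 with a charge of 0.07 e and N6 with a charge of -0.19 e.

Next we ask how high this point stands, and for that we need a convention: what follows is electronic energy at B3LYP-D3/TZVP in the gas phase wherever nothing else is named, with each barrier counted from the reactant as the data set optimised it on its own. The energies are the RGD1 data set's own, at B3LYP-D3/TZVP; the set assigned the saddle point to this reaction with a trained classifier and reports no path followed from it at a DFT level; bond orders and charges are ours, at B3LYP-D3(BJ)/def2-SVP on the data set's geometries. For the forward direction the calculation gives a barrier in electronic energy at B3LYP-D3/TZVP in the gas phase (above the reactant as the data set optimised it on its own) that comes to 76.9 kcal/mol. Between the two sides it gives a 67.3 kcal/mol reaction energy in electronic energy at B3LYP-D3/TZVP in the gas phase (between the molecules of the two sides, each as the data set optimised it on its own). For the way back we have a 9.7 kcal/mol reverse barrier in electronic energy at B3LYP-D3/TZVP in the gas phase (above the product as the data set optimised it on its own).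

That leaves us three items to tick off on the board. On the position of the transition state: the blind forecast that the transition state would be late holds: this is a late transition state. On the length of the new bond: the blind forecast of 1.85 Å for C2-N6 at the transition state came out 0.10 Å too long, which counts as a hit. On the height of the barrier: the blind forecast of 60.0 kcal/mol for the barrier in electronic energy at B3LYP-D3/TZVP in the gas phase (above the reactant as the data set optimised it on its own) came out 16.9 kcal/mol too low.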